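A: On seeing `[H]/[O+]=[N:6]/[N:7]([CH2-:9])[C:3](=C)C` the forecaster thought of a shift of the isopropenyl carbon C3 from one nitrogen to its neighbour. As drawn, C3 sits on N7, which also carries the anionic methylene C9. N6 next door is doubly bonded to a protonated, positively charged oxygen.

B: And the product `C=NN(O)C(=C)C` carries no formal charges. Which bonds have to change?

A: N6-C3 forms and C3-N7 breaks. On the drawing the methylene carbon ends up doubly bonded to N7, and the oxygen becomes a plain hydroxyl group on N6.

B: How did the forecaster get from there to a transition state?

A: The forecaster pictured C3 bridging the two nitrogens, with the old bond expected to stretch while the new one forms. It reasoned that the push of electrons would come from the carbanion and that the cationic end would take them up. The forecaster argued that the alkene of the migrating group could help the bridging arrangement.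

B: What about the energy?

A: The forecaster assumed that the charge-separated reactant would lie high in energy and that the neutral product would lie far below it. The forecaster concluded that the step should be strongly downhill and that the transition state should come early. It thought that the breaking bond would be only moderately stretched there and that the forming bond would still be long. A modest barrier was expected to go with that.

B: Then let us take the geometry of the saddle point, beginning with the new bond.

A: The optimised structure has N6-C3 at 1.82 Å at the transition state. On that distance, the forecast of 2.02 Å for N6-C3 is 0.20 Å longer than the calculated value.

B: For scale, where does this bond end up?

A: The path finishes with N6-C3 at 1.45 Å at the product end of the path.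

B: Now the bond that C3 leaves.

A: It starts as C3-N7 at 1.46 Å at the reactant end of the path, and the saddle point shows C3-N7 at 1.69 Å at the transition state. The forecast of 1.82 Å for C3-N7 is 0.13 Å longer than the calculated value and counts as a hit.

B: Is this a proper saddle point, and which stretch carries the motion?

A: The structure has a single imaginary frequency of 601i cm-1. Within that mode, C3-N7 makes up 68% of the stretching of the two forming and breaking bonds in the imaginary mode.

B: Lengths are one measure. How far have the bonds come in bond order?

A: A convention is needed here: charges are IAO charges and bond orders are Wiberg bond orders in the IAO basis, at B3LYP-D3(BJ)/def2-SVP. In these terms the calculation finds N6-C3 with a bond order of 0.46 at the transition state and C3-N7 with a bond order of 0.55.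

B: And as progress toward the product?

A: N6-C3 has covered 47% of the way to its product bond order at the transition state, and C3-N7 has covered 43% of the way to its product bond order. As an average, the two forming and breaking bonds have made 45% of their change in bond order on average.

B: What does the methylene end do meanwhile?

A: The same structure has C9-N7 with a bond order of 1.56.

B: That brings us to where the saddle point lies on the path.

A: The blind forecast that the transition state would be early does not hold: this is a central transition state.

B: The energies remain. How are they counted?

A: For everything that comes now, barriers are counted from the minimum at the reactant end of the path; unless something else is named they are given in electronic energy, in the gas phase, at ωB97M-V/def2-TZVP//B3LYP-D3(BJ)/def2-SVP. The two ends of the path are separated by a -16.5 kcal/mol reaction energy in electronic energy between the minima at the two ends of the path at ωB97M-V/def2-TZVP//B3LYP-D3(BJ)/def2-SVP in the gas phase.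

B: How high is the climb to the bridged structure?

A: The migration of C3 faces a 44.3 kcal/mol barrier in electronic energy above the minimum at the reactant end of the path at ωB97M-V/def2-TZVP//B3LYP-D3(BJ)/def2-SVP in the gas phase. Concerning this height, the blind forecast of 16.0 kcal/mol for the barrier in electronic energy above the minimum at the reactant end of the path at ωB97M-V/def2-TZVP//B3LYP-D3(BJ)/def2-SVP in the gas phase lies 28.3 kcal/mol under the calculated value.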